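The forecaster saw the structures and the bonds that change. It saw no number of the calculation. I begin where it began, with the step as drawn: `c1(cc2n(Cc3cc(Cl)ccc3)[c:8]([Cl:1])nc2cc1Cl)Cl.c1cc[n-:6]n1>>C(c1cc(ccc1)Cl)n1c2cc(Cl)c(Cl)cc2n[c:8]1-[n:6]1nccc1.[Cl-:1]`

In kind, the step is an attack by an anionic nucleophile at a halogen-bearing aromatic carbon.

I read the drawing. C8 bears Cl1 and is bonded to two ring nitrogens. One of those nitrogens carries the chlorobenzyl group. The benzo ring bears two more chlorines. N6 is the charged nitrogen of the pyrazolide. C8-N6 forms and C8-Cl1 breaks.

Now the forecaster's reasoning. The forecaster reasoned that a ring nitrogen at C8 could take up negative charge as N6 adds. It reasoned that the two chlorines on the benzo ring would help by drawing charge out of the ring system. The forecaster judged the pyrazolide a delocalised anion and only a moderate nucleophile. It concluded that the transition state should not be very early. The forecaster expected the carbon-nitrogen bond to be substantially formed there. It expected the carbon-chlorine bond to be clearly stretched.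

The barrier came next. The forecaster reasoned that the anion would give up part of its binding to the substrate to reach C8. It assumed that the anion would lose some charge delocalisation too. It reasoned that the activated ring and an exothermic step should work against these costs. It concluded with one figure for the barrier.

I turn to the calculation.

Behind both energies and geometries stands OrbMol v2, which is a neural network potential.

The zero is the partners' complex, in gas-phase electronic energy.

What is the barrier? I get a 6.9 kcal/mol barrier. The blind guess of 15.0 kcal/mol for the barrier lies 8.1 kcal/mol over the calculated value. The step as a whole has a reaction energy that comes to -35.9 kcal/mol between the path's two minima, with the products still together as one complex. The barrier starts from one arrangement and conformer of the partners, and a lower one may exist.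

How far have the two bonds changed? Wiberg bond orders and charges come from GFN2-xTB. I read C8-N6 with a bond order of 0.32 at the transition state, beside C8-Cl1 with a bond order of 0.95.

Now the lengths, one bond at a time. For the forming bond I find C8-N6 at 2.08 Å at the saddle point. The forecast of 1.80 Å for C8-N6 is 0.28 Å shorter than the calculated value. Next to it I set C8-N6 at 1.40 Å at the end of the path.

Then the bond to chlorine. I write down C8-Cl1 at 1.70 Å at the reactant end and C8-Cl1 at 1.74 Å in the transition structure. The forecast of 2.15 Å for C8-Cl1 is 0.41 Å longer than the calculated value. The potential approximates ωB97M-V/def2-TZVPD. The energy of the saddle point was lowered by three tenths of a kcal/mol, a correction fitted to DFT on steps of this kind.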